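Which groups sit on or next to the reacting atoms of `O=[C:6]1[CH2:5][C:7](Cl)=[C:1](Cl)[CH2:2][O:3]1>>O=[C:6]=[O:3].Cl[C:7](=[CH2:5])[C:1](Cl)=[CH2:2]`?

As drawn, from left to right, this step is a retro-hetero-Diels-Alder loss of carbon dioxide from a 3,6-dihydro-2-pyranone to a diene.

The reactant has a six-membered ring with one oxygen atom in it. C6 is a carbonyl carbon, bonded to the ring oxygen O3 and to the methylene carbon C5. C2 is the other methylene carbon, bonded to O3 and to C1. C1 and C7 share the double bond of the ring, and each carries one chlorine atom.

Which bonds break? C5-C6 breaks and C2-O3 breaks. O3-C6 rises to a double bond, and C6 with its two oxygen atoms makes up carbon dioxide.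

What do the other four carbon atoms become? C5-C7 rises to a double bond, C1-C2 rises to a double bond, and C7-C1 drops to a single bond. C5 and C2 are the methylene ends of the diene, C7 and C1 its inner carbons.

A barrier is counted from the reactant at its lowest located minimum; barriers are told in electronic energy, at B3LYP-D3(BJ)/def2-SVP; a solvent model enters by single points alone, on the geometries optimised in the gas phase. For this step the calculation gives a barrier of 42.2 kcal/mol in the gas phase and of 39.8 kcal/mol in a conductor-like polarizable continuum model of acetonitrile: a change of -2.4 kcal/mol. Among the steps counted for the class, 493 in all, this change of medium moves the barrier by -2.4 kcal/mol in the median; -4.2 kcal/mol to -0.8 kcal/mol covers eight of ten steps; this step, itself counted, lies within that span. As for a further step of this class, its barrier in the gas phase less 2.4 kcal/mol stands for the one in the conductor-like model of acetonitrile, plus or minus 1.8 kcal/mol, the farthest that the span runs from its median; the margin is as wide as the shift scatters in the class and says nothing of a model's accuracy; more than half of the median shift is margin here (1.8 kcal/mol of 2.4 kcal/mol): the direction carries to a further step, the size much less so. For the step at hand, 42.2 kcal/mol less 2.4 kcal/mol gives 39.8 kcal/mol, the very value computed in the conductor-like model of acetonitrile, to the tenth; with nothing taken off the gap would be 2.4 kcal/mol.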